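Start with the groups in the drawing: `c1ccc([CH:3]=[N+:8]=[N-:5])cc1.COC[C:9]#[CH:1]>>COC[C:9]1=[CH:1][N:5]=[N:8][C@H:3]1c1ccccc1`. C3 carries a phenyl group and one hydrogen and is bonded to N8, and N8 is bonded to the terminal N5. C9 carries the methoxymethyl arm, and C1 carries one hydrogen.

The step drawn here, read from left to right, is a 1,3-dipolar cycloaddition of a diazo compound to an alkyne. Partner A is `[N-:5]=[N+:8]=[CH:3]c1ccccc1`, which bears C3, N5 and N8, and partner B is `[CH:1]#[C:9]COC`, which bears C1 and C9.

Two new bonds have to form, C3-C9 and N5-C1. In the drawn product they close a five-membered ring of C3, C9, C1, N5 and N8. C3-N8 drops to a single bond, and C9-C1 drops to a double bond. C3 ends up as a stereocentre that keeps its phenyl group.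

What should this look like from the structures alone? The forecaster reasoned that phenyl conjugation at the diazo carbon would stabilise the dipole and make bending it somewhat costly. It judged the alkyne unactivated apart from a weakly withdrawing ether arm. It thought neither frontier pairing would be strongly biased. It concluded that the barrier should sit above that of a strongly activated alkyne. The forecaster reasoned that the nucleophilic carbon C3 would engage the alkyne first and that N5 would lag behind. It expected C3-C9 to be the clearly shorter contact at the saddle point and to be further along in bond order.

Now the saddle point itself: how long are the two contacts? The optimised structure has 2.25 Å for C3-C9 and 2.27 Å for N5-C1 at the transition state. The forecast of 2.25 Å for C3-C9 proved exactly right, which counts as a hit. On the nitrogen contact, the forecast of 2.55 Å for N5-C1 proved 0.28 Å too long. For scale, the path ends with a C3-C9 distance of 1.51 Å at the product end of the path and an N5-C1 distance of 1.43 Å.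

How far has each bond come? The charges are IAO charges and the bond orders are of Wiberg's kind, in the IAO basis, at B3LYP-D3(BJ)/def2-SVP. C3-C9 stands at 29% of its change in bond order at the transition state, and N5-C1 stands at 25% of its change in bond order. The bond order of C3-C9 at the transition state, 0.29, and that of N5-C1, 0.28, are about the same. The blind forecast that C3-C9 would be further along than N5-C1 at the transition state stays open: the calculation does not settle it. The two old multiple bonds show a bond order of 1.27 for C3-N8 at the transition state and a bond order of 2.54 for C9-C1. On average the two forming bonds stand at 27% of their change in bond order, and the saddle point is early. The path has a single stage.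

Which partner gives electrons? Partner A has given up 0.09 e of charge at the transition state, and partner B has taken up 0.09 e of charge at the transition state.

Next, the energies. Unless something else is named, barriers are counted from the separated molecules and given in electronic energy, in the gas phase, at M06-2X/def2-TZVP//B3LYP-D3(BJ)/def2-SVP. For this step the calculation gives a 15.0 kcal/mol barrier at M06-2X/def2-TZVP//B3LYP-D3(BJ)/def2-SVP in the gas phase, in electronic energy, above the separated molecules. The blind forecast of 13.0 kcal/mol for the barrier in electronic energy above the separated molecules at M06-2X/def2-TZVP//B3LYP-D3(BJ)/def2-SVP in the gas phase proved 2.0 kcal/mol too low, which counts as a hit.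

What does it cost to bend each partner into shape? The electronic distortion energy of partner B at B3LYP-D3(BJ)/def2-SVP in the gas phase, 9.8 kcal/mol, is smaller than that of partner A, 17.9 kcal/mol. The 17.9 kcal/mol of electronic energy to distort partner A, the 9.8 kcal/mol of electronic energy to distort partner B and the electronic interaction energy of -18.9 kcal/mol between them add up to the barrier of 8.8 kcal/mol in electronic energy above the separated molecules at B3LYP-D3(BJ)/def2-SVP in the gas phase.

Where does the step end? The last entry in these notes is a reaction energy of -48.8 kcal/mol at M06-2X/def2-TZVP//B3LYP-D3(BJ)/def2-SVP in the gas phase, in electronic energy, between the separate, relaxed molecules of the two sides.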